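`CC[B:3](CC)[CH2:5]/[CH:8]=[CH:9]/F`

Let's go through this one at the board, and I want you to read the groups off the drawing yourself. Boron, B3, carries two ethyl groups, and its third bond goes to the methylene carbon C5. C5 is joined to C8, C8 is double-bonded to C9, and C9 carries the fluorine. Here is the reaction as drawn: `CC[B:3](CC)[CH2:5]/[CH:8]=[CH:9]/F>>CC[B:3](CC)[C@@H:9](F)[CH:8]=[CH2:5]`. As drawn, from left to right, this step is a 1,3-borotropic shift of an allylboron compound.

Which bonds must change? Compare the two sides and you can see it: B3-C9 forms and B3-C5 breaks, while C5-C8 rises to a double bond and C8-C9 drops to a single bond. The two ethyl groups stay on boron, and the fluorine stays on C9, which now holds boron as well.

What would you say from the structures alone? The forecaster pictured the empty orbital on boron reaching over the alkene. It reasoned that boron would keep its hold on the allyl electrons throughout the transfer. The forecaster argued that fluorine would make C9 a less welcoming carbon for boron, and that the barrier would stand a bit above that of the unsubstituted case. It expected a transition state roughly midway between the two minima. The forecaster reasoned that boron's steady hold would let the loss of B3-C5 and the gain of B3-C9 run in step, and that a single stage through one saddle point should result.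

Now follow the path from the reactant end. The level is B3LYP-D3(BJ)/def2-SVP in the gas phase and the energies are given in electronic energy, unless something else is named; a barrier is counted from the minimum at the reactant end of the path. Bond orders are Wiberg bond orders in the IAO basis.

Keep your eye on the two bonds at boron, B3-C9 and B3-C5. 1% into the stretch of the path in which the bonds change, the electronic energy at B3LYP-D3(BJ)/def2-SVP in the gas phase stands at 3.7 kcal/mol above the minimum at the reactant end of the path; B3-C9 is 2.62 Å long (bond order 0.12), B3-C5 is 1.59 Å long (0.95).

Where does the transition state lie? The transition state lies at 63% of the stretch of the path in which the bonds change. The blind forecast that the transition state would be central holds: judged by how far the bond changes have come at the transition state, 58% on average (under 40% early, over 60% late), the transition state is central; the per cent of the stretch says where it lies on the way, which is another measure.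

How high is that saddle point? The climb comes out as a barrier in electronic energy above the minimum at the reactant end of the path at ωB97M-V/def2-TZVP//B3LYP-D3(BJ)/def2-SVP in the gas phase that comes to 13.6 kcal/mol. Next to it stands a barrier in electronic energy above the minimum at the reactant end of the path at B3LYP-D3(BJ)/def2-SVP in the gas phase that comes to 15.7 kcal/mol. The blind forecast of 16.0 kcal/mol for the barrier in electronic energy above the minimum at the reactant end of the path at B3LYP-D3(BJ)/def2-SVP in the gas phase lies 0.3 kcal/mol over the calculated value and counts as a hit.

Where along the stretch does each bond at boron make its change? B3-C9 is half changed at 54% of the stretch of the path in which the bonds change, and B3-C5 is half changed at 64% of that stretch. As to the sequence, the blind forecast that the two bonds would change together along the path has the numbers leaning against it: they put B3-C9 ahead, though not by enough on every measure for a firm call. The forecast that the path would run in one stage holds: along the path the bonds change in one stage.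

Now go past the saddle point and look at B3-C9 and B3-C5 once more. 98% into the stretch of the path in which the bonds change, the electronic energy at B3LYP-D3(BJ)/def2-SVP in the gas phase stands at 6.8 kcal/mol above the minimum at the reactant end of the path; B3-C9 is 1.59 Å long (bond order 0.92), B3-C5 is 2.64 Å long (0.12). At 98% of that stretch the path is not yet at its end: the energy there lies 4.3 kcal/mol above the minimum at the product end of the path. Overall, the calculation gives a reaction energy in electronic energy between the minima at the two ends of the path at B3LYP-D3(BJ)/def2-SVP in the gas phase that comes to 2.5 kcal/mol.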